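`C[S@:1](=[O:9])[CH2:4][CH2:5]C(F)(F)F>>C[S:1][OH:9].FC(F)(F)[CH:5]=[CH2:4]`

`C[S@:1](=[O:9])[C@@H:4]1C(=O)CCC[CH2:5]1>>C[S:1][OH:9].O=C1CCC[CH:5]=[CH:4]1`

The two reactions drawn here belong to one class: read from left to right, each is a sulfoxide syn elimination.

Both reactions share one reacting core: the sulfoxide sulfur S1 carries a methyl group and a doubly bonded oxygen, O9, and it is joined to a carbon, C4, whose neighbour C5 bears the hydrogen H5. In each reaction, H5-O9 forms, H5-C5 breaks and C4-S1 breaks, and C5-C4 rises to a double bond. S1 keeps its methyl group and ends up singly bonded to O9 in the product `CSO`, the same molecule from both members.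

The change lies in the group on S1. In the 3,3,3-trifluoropropyl member, that group is an open chain: C4 is a methylene, and a trifluoromethyl group stands directly on C5, the atom whose bond to H5 breaks. The 2-oxocyclohexyl member instead has a six-membered carbon ring bearing a ketone. Here C4 and C5 are both ring atoms, and the ketone carbon is bonded directly to C4, which places the carbonyl group next to a reacting atom. The alkene product is `C=CC(F)(F)F` from the 3,3,3-trifluoropropyl member and the cyclic enone `O=C1C=CCCC1` from the 2-oxocyclohexyl member.

A barrier means, for both members, the height above the reactant at its lowest located minimum; the kind of energy and the medium stay the same throughout: electronic energy, in the gas phase; no lower barrier is named where the two lie within 1.0 kcal/mol; both levels are asked on one set of geometries, optimised at B3LYP-D3(BJ)/def2-SVP. The barriers at B3LYP-D3(BJ)/def2-SVP are 22.9 kcal/mol for the 3,3,3-trifluoropropyl member and 18.2 kcal/mol for the 2-oxocyclohexyl member; the gap is 4.7 kcal/mol, and the lower barrier is the 2-oxocyclohexyl member's. The 3,3,3-trifluoropropyl member's barrier stands at 30.1 kcal/mol and the 2-oxocyclohexyl member's at 25.4 kcal/mol at B3LYP-D3(BJ)/def2-TZVP; the gap is 4.7 kcal/mol, and the lower barrier is the 2-oxocyclohexyl member's. Going from B3LYP-D3(BJ)/def2-SVP to B3LYP-D3(BJ)/def2-TZVP, the barrier of the 3,3,3-trifluoropropyl member moves by +7.2 kcal/mol, that of the 2-oxocyclohexyl member by +7.2 kcal/mol: taken as the 2-oxocyclohexyl member's barrier less the 3,3,3-trifluoropropyl member's, the gap is -4.7 kcal/mol before the change and after, no move to the tenth. Taking the counted pairs of the class together, 74 pairs of 69 reactions, a barrier's move has a median size of 6.2 kcal/mol, a gap's move one of 0.7 kcal/mol, and eight of ten gaps move by no more than 1.5 kcal/mol; among the 59 pairs with a called gap at B3LYP-D3(BJ)/def2-SVP the order is the same at B3LYP-D3(BJ)/def2-TZVP for 54, the other way round for none and too close to call for 5; this pair is one of those counted. For a further pair of this class, the gap at B3LYP-D3(BJ)/def2-TZVP is estimated as the gap at B3LYP-D3(BJ)/def2-SVP, plus or minus 1.5 kcal/mol in eight cases of ten; against a gap's 0.7 kcal/mol, a barrier's own median move is 6.2 kcal/mol: twice as much or more; these numbers leave aside how near either level comes to the truth. Here the gap moves by 0.0 kcal/mol and so lies within the 1.5 kcal/mol that eight of ten keep; the pair's order holds: the 2-oxocyclohexyl member has the lower barrier at B3LYP-D3(BJ)/def2-SVP and at B3LYP-D3(BJ)/def2-TZVP.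

How often such an estimate holds was counted on some computed cases of the class; for further cases it may hold less often.

With the geometries unchanged, a better level, ωB97M-V/def2-TZVP, gives barriers of 33.9 kcal/mol for the 3,3,3-trifluoropropyl member and 33.3 kcal/mol for the 2-oxocyclohexyl member. By those values the two barriers are too close to rank.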